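Start with the groups that sit on and next to the reacting atoms in `C[C:2]1=[C:7](C(F)(F)F)[C@H:11]2[C:4](=O)[O:10][C@@H:6]1[CH:1]=[CH:9]2>>O=[C:4]=[O:10].C[c:2]1[cH:6][cH:1][cH:9][cH:11][c:7]1C(F)(F)F`. What does C11 carry? One hydrogen, the carbonyl carbon C4, and two ring carbons, C7 and C9. C7 bears the trifluoromethyl group, so that group stands on a neighbour of C11. And C6? It carries one hydrogen, the ring oxygen O10, and two ring carbons, C2 and C1. C2 bears the methyl group, so that group stands on a neighbour of C6. C1 and C9 each bear one hydrogen and no other group. C4 carries its carbonyl oxygen beside O10.

Now you can step back and look at the whole reactant, `C[C:2]1=[C:7](C(F)(F)F)[C@@H:11]2[CH:9]=[CH:1][C@H:6]1[O:10][C:4]2=O`. C11 and C6 are its two bridgeheads, and three bridges of two atoms each join them: C7 and C2, C9 and C1, C4 and O10. As drawn, that makes three six-membered rings. The bridge of C4 and O10 is a ring ester, and C7-C2 and C9-C1 are drawn as double bonds.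

The step drawn here, read from left to right, is a retro-Diels-Alder loss of carbon dioxide from the bicyclic adduct of a 2-pyrone and an alkyne.

Which bonds break? C11-C4 and C6-O10, the two bonds that tie the ester bridge to the bridgeheads. The drawing shows no bond forming between atoms that were apart. What leaves? C4 and O10, with the carbonyl oxygen, go off as carbon dioxide, `O=[C:4]=[O:10]`, and there O10-C4 rises to a double bond. What remains? The six carbons C11, C7, C2, C6, C1 and C9 stay as one ring, and in `C[c:2]1[cH:6][cH:1][cH:9][cH:11][c:7]1C(F)(F)F` that ring is a benzene ring. C11 and C6 now each hold one hydrogen and two ring neighbours. C11-C9, C11-C7, C1-C6 and C6-C2 are drawn single in the reactant and become bonds of the benzene ring, so each gains double-bond character. C7-C2 and C9-C1 drop from drawn double bonds to bonds of that same ring. The methyl group on C2 and the trifluoromethyl group on C7 keep their places from one side of the arrow to the other, and they end up on neighbouring ring carbons.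

How far a bond has come means the share that it has made of its change in Wiberg bond order between the path's two ends; energies are electronic, at B3LYP-D3(BJ)/def2-SVP, in the gas phase, counted from the minimum at the reactant end of the path. The barrier comes to 16.6 kcal/mol, the reaction energy to -53.0 kcal/mol. At the saddle point C11-C4 measures 1.76 Å (bond order 0.64) and C6-O10 measures 1.92 Å (bond order 0.45). The 372 steps of its class, computed alike, have a median of 39% for how far the two breaking bonds have come at the saddle point, and eight of ten lie between 36% and 41%; here it is 40% on the mean: this step lies at the upper edge of that span, within a point of its end. Halved at the median of their reaction energies, -53.4 kcal/mol, these steps show a median of 39% at the saddle points of the more downhill half and of 39% in the other half: within a point of each other: in this class the two halves do not part; this step is of the less downhill half. Three classes, computed alike and ordered by their median reaction energies, each with that median and, behind it, the median of how far the bonds have come at its saddle points: this step's own class, 372 steps: -53.4 kcal/mol, 39%; 71 steps of the kind a 1,3-dipolar cycloaddition of a diazo compound to a carbonyl group: -10.6 kcal/mol, 42%; 227 steps of the kind a loss of carbon monoxide from a pyrrole-2,3-dione to an imidoylketene: +38.0 kcal/mol, 74%. Of every 100 steps of this step's class 0 have the bond in C11-C4's place further along at the saddle point, 83 the one in C6-O10's place, and in 17 the two are level or no call can be made; in this step C6-O10 is the further along. Eight of ten or more of the steps of this step's class keep within 3 points of its median; allow for as much on a next step of the class. At the more reliable ωB97M-V/def2-TZVP the median reaction energy for the loss of carbon monoxide from a pyrrole-2,3-dione to an imidoylketene would be about +29 kcal/mol in place of +38.0 kcal/mol.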